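The bonds to account for in `CC(=O)[C:4]1([S@@:1](C)=[O:8])CC[CH2:9]1>>CC(=O)[C:4]1=[CH:9]CC1.C[S:1][OH:8]` are H9-O8, which forms, and H9-C9 and C4-S1, which break. As drawn, from left to right, this step is a sulfoxide syn elimination. Start with the drawing. C4 is a carbon of a four-membered ring and carries an acetyl group and the sulfur S1, which holds a methyl group and O8. C9 is the ring neighbour of C4 and bears H9. So O8 has to take H9 from C9, and S1 has to come off C4. The ring stays four-membered in `CC(=O)[C:4]1=[CH:9]CC1`, and C9-C4 rises to a double bond, while S1-O8 drops to a single bond. The sulfur leaves as `C[S:1][OH:8]`, with the former H9 now on O8.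

The saddle point and the minima on both sides were optimised at B3LYP-D3(BJ)/def2-SVP, and each other level here is a single point on those geometries. At the saddle point the shape is s-cis: the non-reacting carbonyl group on C4 has its oxygen on the same side of its bond to C4 as the forming double bond C9-C4.

For someone planning this step, two things are open. How high is the saddle point above the reactant, and what does the reaction cost between the two sides? And how far do those numbers differ from one level to the next?

For the energies, the level is B3LYP-D3(BJ)/def2-SVP in the gas phase, the energies are given in electronic energy and a barrier is counted from the reactant at its lowest located minimum, unless something else is named. The calculation starts from a barrier of 23.2 kcal/mol above the reactant at its lowest located minimum, in electronic energy at B3LYP-D3(BJ)/def2-SVP in the gas phase. For the two sides, the figure is a 17.4 kcal/mol reaction energy between the separate, relaxed molecules of the two sides, in electronic energy at B3LYP-D3(BJ)/def2-SVP in the gas phase.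

Now change the basis set and stay with the same functional: B3LYP-D3(BJ)/def2-TZVP. The saddle point comes out with a barrier of 29.8 kcal/mol above the reactant at its lowest located minimum, in electronic energy at B3LYP-D3(BJ)/def2-TZVP//B3LYP-D3(BJ)/def2-SVP in the gas phase. The two sides stand at a 21.9 kcal/mol reaction energy between the separate, relaxed molecules of the two sides, in electronic energy at B3LYP-D3(BJ)/def2-TZVP//B3LYP-D3(BJ)/def2-SVP in the gas phase. Set against B3LYP-D3(BJ)/def2-SVP, B3LYP-D3(BJ)/def2-TZVP//B3LYP-D3(BJ)/def2-SVP raises the barrier, counted from the reactant at its lowest located minimum, by 6.6 kcal/mol; both barriers are in electronic energy in the gas phase.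

Then comes a change of functional on that basis set: M06-2X/def2-TZVP. Here the saddle point comes out with a barrier of 35.8 kcal/mol above the reactant at its lowest located minimum, in electronic energy at M06-2X/def2-TZVP//B3LYP-D3(BJ)/def2-SVP in the gas phase. The two sides stand at a 20.6 kcal/mol reaction energy between the separate, relaxed molecules of the two sides, in electronic energy at M06-2X/def2-TZVP//B3LYP-D3(BJ)/def2-SVP in the gas phase. Set against B3LYP-D3(BJ)/def2-SVP, M06-2X/def2-TZVP//B3LYP-D3(BJ)/def2-SVP raises the barrier, counted from the reactant at its lowest located minimum, by 12.6 kcal/mol; both barriers are in electronic energy in the gas phase.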